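How high is the barrier of this step, and from where should I count it?

Start with the drawing, `CS(=O)(=O)[C:8]([CH:6]=[CH2:5])=[CH2:1].COCC[CH:9]=[O:7]>>COCC[C@H:9]1[CH2:1][C:8](S(C)(=O)=O)=[CH:6][CH2:5][O:7]1`, and with what sits on the reacting atoms. The methylsulfonyl group sits on C8, right beside the methylene end C1. The other methylene end, C5, is joined to C8 through C6. On the other partner, C9 carries one hydrogen and the methoxyethyl chain, and it is doubly bonded to O7. Two bonds form, C1-C9 and C5-O7, so a six-membered ring closes. In the product C8-C6 rises to a double bond, C1-C8 drops to a single bond, C6-C5 drops to a single bond, and C9-O7 drops to a single bond.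

The step drawn here, read from left to right, is a hetero-Diels-Alder reaction of a diene with a heterodienophile.

Before any calculation, what would one look for? The forecaster thought an uncatalysed addition of a simple aldehyde to a diene would be demanding in the gas phase. It reasoned that the sulfonyl group would lower that cost somewhat. The forecaster reasoned that giving up two pi bonds for a carbon-carbon and a carbon-oxygen sigma bond would release energy. It expected less release than with a carbon-only partner because the strong carbonyl pi bond would be sacrificed.

Now to your question. One saddle point can be quoted as several numbers, all correct, so we first fix a convention. The setting, unless another is named: electronic energy, ωB97M-V/def2-TZVP//B3LYP-D3(BJ)/def2-SVP, the gas phase, with a barrier measured from the separated molecules. This step's numbers are for its exo transition state, which lies above the endo one.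

The calculation arrives at a 26.6 kcal/mol barrier above the separated molecules, in electronic energy at ωB97M-V/def2-TZVP//B3LYP-D3(BJ)/def2-SVP in the gas phase. On that height, the blind forecast of 27.0 kcal/mol for the barrier in electronic energy above the separated molecules at ωB97M-V/def2-TZVP//B3LYP-D3(BJ)/def2-SVP in the gas phase was 0.4 kcal/mol too high, which counts as a hit.

A second starting point is the complex that the two molecules form. From there the climb comes out as a 34.9 kcal/mol barrier above the complex of the two partners, in electronic energy at ωB97M-V/def2-TZVP//B3LYP-D3(BJ)/def2-SVP in the gas phase. The gap between the two zeros can be stated directly. Counted from the complex of the two partners the barrier in electronic energy at B3LYP-D3(BJ)/def2-SVP in the gas phase is 12.0 kcal/mol higher than counted from the separated molecules. Keep basis-set superposition in mind: with a double-zeta basis, partners that sit close use each other's basis functions, so the complex and the saddle point both come out a few kcal/mol too low relative to the separated molecules.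

Now keep the optimised geometries and change only the level. Side by side, on the geometries optimised at B3LYP-D3(BJ)/def2-SVP, the saddle point's and those of the minima on both sides, the barrier in electronic energy above the separated molecules in the gas phase comes to 20.4 kcal/mol at B3LYP-D3(BJ)/def2-SVP, 23.9 kcal/mol at B3LYP-D3(BJ)/def2-TZVP, 26.7 kcal/mol at M06-2X/def2-TZVP, 24.6 kcal/mol at ωB97X-D/def2-SVP and 26.6 kcal/mol at ωB97M-V/def2-TZVP. Take them one at a time against the geometry's own level. Going from B3LYP-D3(BJ)/def2-SVP to B3LYP-D3(BJ)/def2-TZVP//B3LYP-D3(BJ)/def2-SVP, in electronic energy in the gas phase, raises the barrier, counted from the separated molecules, by 3.5 kcal/mol. The next comparison is this: going from B3LYP-D3(BJ)/def2-SVP to ωB97X-D/def2-SVP//B3LYP-D3(BJ)/def2-SVP, in electronic energy in the gas phase, raises the barrier, counted from the separated molecules, by 4.2 kcal/mol. The last one completes the set: going from B3LYP-D3(BJ)/def2-SVP to M06-2X/def2-TZVP//B3LYP-D3(BJ)/def2-SVP, in electronic energy in the gas phase, raises the barrier, counted from the separated molecules, by 6.3 kcal/mol.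

That leaves the place where the step leads. The path shows a -18.1 kcal/mol reaction energy between the minima at the two ends of the path, in electronic energy at B3LYP-D3(BJ)/def2-SVP in the gas phase. The path also shows a -22.6 kcal/mol reaction energy between the minima at the two ends of the path, in electronic energy at ωB97M-V/def2-TZVP//B3LYP-D3(BJ)/def2-SVP in the gas phase. The step has a -31.5 kcal/mol reaction energy between the separate, relaxed molecules of the two sides, in electronic energy at ωB97M-V/def2-TZVP//B3LYP-D3(BJ)/def2-SVP in the gas phase. The blind forecast of -19.0 kcal/mol for the reaction energy in electronic energy between the separate, relaxed molecules of the two sides at ωB97M-V/def2-TZVP//B3LYP-D3(BJ)/def2-SVP in the gas phase was 12.5 kcal/mol too high.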